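As drawn in `Clc1cccc(/[CH:7]=[CH:4]/[CH2:2][O:8][C:3]#[N:6])c1>>Clc1cccc([C@@H:7]([N:6]=[C:3]=[O:8])[CH:4]=[CH2:2])c1`, the cyano group sits on O8, and O8 sits on the methylene carbon C2. C2 is bonded to C4, and C4 is joined by a double bond, drawn trans, to C7. C4 and C7 each bear one hydrogen. C7 also carries the benzene ring, and that ring has a chlorine atom meta to the side chain. The step drawn here, read from left to right, is a [3,3]-sigmatropic rearrangement of an allylic cyanate or thiocyanate to an isocyanate or isothiocyanate.

The reactant `[N:6]#[C:3][O:8][CH2:2]/[CH:4]=[CH:7]/c1cccc(Cl)c1` holds a chain of six atoms running N6, C3, O8, C2, C4, C7. N6 stands at one end of that chain, joined to C3 by a triple bond, and C7 stands at the other end. These two end atoms are the ones that meet: N6-C7 forms. O8-C2 breaks. The other four bonds of the chain stay in place and change their order. N6-C3 drops to a double bond. C3-O8 rises to a double bond. C2-C4 rises to a double bond. C4-C7 drops to a single bond. At the saddle point the reacting atoms N6, C3, O8, C2, C4 and C7 form a ring of six atoms.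

In the product `[CH2:2]=[CH:4][C@H:7]([N:6]=[C:3]=[O:8])c1cccc(Cl)c1`, C7 bears the isocyanate group through N6, along with the benzene ring, one hydrogen and a vinyl group, and it is a stereocentre, drawn with one handedness. C2 is now the methylene end of a terminal double bond and bears no oxygen. The benzene ring and its chlorine atom are the same on both sides.

Barriers from the reactant at its lowest located minimum, in electronic energy, in the gas phase, on geometries optimised at B3LYP-D3(BJ)/def2-SVP. At B3LYP/def2-SVP this step's barrier is 15.9 kcal/mol, at B3LYP-D3(BJ)/def2-SVP 13.3 kcal/mol: a move by -2.6 kcal/mol. For that change the class's median is -1.8 kcal/mol over 165 steps computed alike; eight of ten lie between -2.7 kcal/mol and -0.8 kcal/mol; this step lies inside that span. The barrier at B3LYP/def2-SVP with the class's median added came within 1.0 kcal/mol of the barrier at B3LYP-D3(BJ)/def2-SVP in eight of ten or more of these steps: allow for as much on a next step of the class. For this step too the sum came within the allowance: 14.1 kcal/mol, 0.8 kcal/mol from its barrier at B3LYP-D3(BJ)/def2-SVP; taken as it is, the barrier at B3LYP/def2-SVP misses that at B3LYP-D3(BJ)/def2-SVP by 2.6 kcal/mol; this step is itself among the 165 steps counted.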